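`C[C:8]1=[C:2](N)O[CH:5](C)[C:1]1=[O:4]`

Four atoms carry this rearrangement, and they are worth naming one by one: C5, C1, C8 and C2. In the reactant `C[C:8]1=[C:2](N)O[CH:5](C)[C:1]1=[O:4]` they belong to a five-membered ring, whose fifth member is the ring oxygen that joins C2 to C5. C1 bears the carbonyl oxygen O4, C8 bears a methyl group, C2 bears the amino group, and C5 bears a methyl group and a hydrogen. In the product `C[C:8](=[C:1]=[O:4])[C:2]1(N)O[CH:5]1C` the picture is a different one. C5 has left C1 and sits on C2, so a three-membered ring of C2, C5 and the oxygen has closed, and C1 is left as the middle atom of a ketene unit attached through C8.

What has to happen, read from the drawings alone? C5-C2 forms. C5-C1 breaks. C1-C8 rises to a double bond, and C2-C8 drops to a single bond. C5 thus moves from one end of the chain C1, C8, C2 to the other, and the reacting atoms form a ring of four atoms at the transition state.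

A sceptic does not take the arrows for the mechanism. What must be known? How does the path run, in one go or with a rest on the way? Where on it does the transition state lie? How long are C5-C2 and C5-C1 at that place, and what bond orders do they have? How high is the climb, and does a second level of theory give another height?

On the shape of the path the calculation says that the path runs in one stage.

Before any point of the path can be read, two conventions have to be fixed. On the bonds, charges are IAO charges and bond orders are Wiberg bond orders in the IAO basis. On the energies, energies are given in electronic energy at B3LYP-D3(BJ)/def2-SVP in the gas phase, unless something else is named, and a barrier is counted from the minimum at the reactant end of the path.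

Now to the reactant end of the stretch. The things to look at there are the distance across the ring from C5 to C2, the length of the bond from C5 to the carbonyl carbon C1, and the energy. The calculation gives that 1% into the stretch of the path in which the bonds change, the electronic energy at B3LYP-D3(BJ)/def2-SVP in the gas phase stands at 40.4 kcal/mol above the minimum at the reactant end of the path; C5-C2 is 2.10 Å long (bond order 0.02), C5-C1 is 1.67 Å long (0.84).

The next thing to know is where each of the two bonds passes the middle of its own change. According to the calculation, C5-C1 reaches half of its change at 43% of the stretch of the path in which the bonds change. For the other bond, C5-C2 reaches half of its change at 60% of that stretch.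

Where is the top? The calculation finds that the transition state comes at 59% of that stretch, and judged by how far the bond changes have come, the transition state is central.

The same two distances and the same two bond orders are what to look at in the molecule at this place. As the calculation has it, 59% into the stretch of the path in which the bonds change, the electronic energy at B3LYP-D3(BJ)/def2-SVP in the gas phase stands at 78.5 kcal/mol above the minimum at the reactant end of the path; C5-C2 is 1.82 Å long (bond order 0.45), C5-C1 is 2.25 Å long (0.26).

That leaves the height itself and the question of whether it depends on the method. Along the path the calculation gives a barrier of 78.5 kcal/mol in electronic energy above the minimum at the reactant end of the path at B3LYP-D3(BJ)/def2-SVP in the gas phase. With the energy taken again on the same geometries, the calculation gives a barrier of 78.3 kcal/mol in electronic energy above the minimum at the reactant end of the path at ωB97M-V/def2-TZVP//B3LYP-D3(BJ)/def2-SVP in the gas phase.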